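`C/[N+:8]([CH2-:5])=[CH:4]/C#N.C[CH:2]=[CH2:3]`

Two bonds have to be made: C4-C3 forms and C5-C2 forms. No bond of the drawn structures breaks outright. Inside the alkene, C3-C2 drops to a single bond, and inside the other partner, so does N8-C4.

The partners are `C/[N+:8]([CH2-:5])=[CH:4]/C#N` and `C[CH:2]=[CH2:3]`. In the charged partner, N8 carries a methyl group and the positive formal charge, C5 is a methylene end with the negative formal charge, and C4 is drawn with a double bond to N8 and bears the cyano group. In propene, C2 is the carbon with the methyl group and C3 is the methylene end. The three atoms C5, N8 and C4 join the two alkene carbons, so a ring of five atoms closes, and the product is `C[N:8]1[CH2:5][C@H:2](C)[CH2:3][C@@H:4]1C#N`. In that ring the methyl-bearing C2 sits next to C5, and C3 lies between C2 and the cyano-bearing C4. The shape of the transition state is exo.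

Several things are open. How far apart are the carbon pairs where the stretch of bond change opens, and what is the energy there? Where on that stretch does the transition state lie? How high is the barrier? Does the path pause anywhere between reactants and ring? And where does each of the two new bonds reach the middle of its change?

Two conventions come in ahead of any value. For the bonds, bond orders are Wiberg bond orders in the IAO basis. For the energies, the level is B3LYP-D3(BJ)/def2-SVP in the gas phase and the energies are given in electronic energy, unless something else is named; a barrier is counted from the complex of the two partners.

The place to begin is the reactant end, with an eye on the two carbon-carbon gaps that have to close. In the calculation, at 1% of the stretch of the path in which the bonds change the electronic energy at B3LYP-D3(BJ)/def2-SVP in the gas phase is 2.1 kcal/mol above the complex of the two partners, with C4-C3 at 2.84 Å (bond order 0.06), C5-C2 at 2.76 Å (0.07).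

Where does the top of the path lie? On the computed profile, the transition state comes at 37% of the stretch of the path in which the bonds change. As for its character, judged by how far the bond changes have come, the transition state is early.

How high is that top? The optimised saddle point stands for a barrier in electronic energy above the complex of the two partners at B3LYP-D3(BJ)/def2-SVP in the gas phase that comes to 6.4 kcal/mol. Energies recomputed on the same geometries lead to a barrier in electronic energy above the complex of the two partners at ωB97M-V/def2-TZVP//B3LYP-D3(BJ)/def2-SVP in the gas phase that comes to 7.9 kcal/mol.

Is there a resting place on the way to the ring? Following the profile from end to end, the path runs in one stage.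

How do the two new bonds pace themselves? For the bond at the cyano-bearing carbon, C4-C3 reaches half of its change at 56% of the stretch of the path in which the bonds change. For the bond at the methylene end of the charged partner, C5-C2 reaches half of its change at 49% of that stretch.

What remains is a look at the product side of the saddle point, again at the two closing gaps and their bond orders, and at the energy against the complex. There, at 73% of the stretch of the path in which the bonds change the electronic energy at B3LYP-D3(BJ)/def2-SVP in the gas phase is 11.8 kcal/mol below the complex of the two partners, with C4-C3 at 2.09 Å (bond order 0.68), C5-C2 at 1.85 Å (0.81).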